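Let us look at what stands on the board: `CO[C:4]([CH2:3][C@H:1](C)[CH:9]=[CH2:6])=[CH2:5]>>CO[C:4](=[CH2:3])[CH2:5][CH2:6]/[CH:9]=[CH:1]/C`. C4 carries a methoxy group and is joined to C5 by a double bond. C3 is a methylene that links C4 to C1. C1 carries a methyl group and a vinyl group, whose carbons are C9 and C6. So the methoxy group stands next to C5, one end of the new bond, and the methyl group stands on a carbon of the bond that breaks.

Across the arrow, C6-C5 forms and C1-C3 breaks. C9-C1 rises to a double bond, C3-C4 rises to a double bond, C6-C9 drops to a single bond, and C4-C5 drops to a single bond.

As drawn, from left to right, this step is a Cope rearrangement.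

The reacting atoms make a ring of six atoms at the transition state, and in the calculation that ring is a chair.

What can we say with no computer at hand? From the structures one would expect the methoxy group to count for little in the energy of the step, because the oxygen should stay on an alkene carbon at both ends. The forecaster reasoned that the gain should come from trading a terminal vinyl group for an internal trans alkene. It reasoned that relief of the branching at C1 should add to that, so the step should run downhill. For the climb, the forecaster reasoned that the methyl group on C1 should lower the barrier of the unsubstituted parent, and that the oxygen donor should lower it too.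

Now we need energies. What follows is electronic energy at ωB97M-V/def2-TZVP on geometries from B3LYP-D3(BJ)/def2-SVP in the gas phase, with each barrier counted from the reactant at its lowest located minimum, wherever nothing else is named.

How high is the saddle point? The calculation gives a barrier of 40.9 kcal/mol above the reactant at its lowest located minimum, in electronic energy at ωB97M-V/def2-TZVP//B3LYP-D3(BJ)/def2-SVP in the gas phase. The blind forecast of 30.5 kcal/mol for the barrier in electronic energy above the reactant at its lowest located minimum at ωB97M-V/def2-TZVP//B3LYP-D3(BJ)/def2-SVP in the gas phase came out 10.4 kcal/mol too low.

Where do we start the count? A second starting point gives a barrier of 35.9 kcal/mol above the minimum at the reactant end of the path, in electronic energy at ωB97M-V/def2-TZVP//B3LYP-D3(BJ)/def2-SVP in the gas phase.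

Now we keep the geometries and vary the level. The barrier in electronic energy above the reactant at its lowest located minimum in the gas phase, always with the saddle point and the minima on both sides as optimised at B3LYP-D3(BJ)/def2-SVP, comes to 34.9 kcal/mol at B3LYP-D3(BJ)/def2-SVP, 36.5 kcal/mol at B3LYP/6-31G(d), 38.7 kcal/mol at M06-2X/6-311+G(d,p), 38.4 kcal/mol at M06-2X/6-31G(d) and 40.9 kcal/mol at ωB97M-V/def2-TZVP. We can take the steps away from the geometry's own level one at a time. For a start, in electronic energy in the gas phase, the change from B3LYP-D3(BJ)/def2-SVP to B3LYP/6-31G(d)//B3LYP-D3(BJ)/def2-SVP raises the barrier, counted from the reactant at its lowest located minimum, by 1.6 kcal/mol. Next, in electronic energy in the gas phase, the change from B3LYP-D3(BJ)/def2-SVP to M06-2X/6-31G(d)//B3LYP-D3(BJ)/def2-SVP raises the barrier, counted from the reactant at its lowest located minimum, by 3.5 kcal/mol. Then, in electronic energy in the gas phase, the change from B3LYP-D3(BJ)/def2-SVP to M06-2X/6-311+G(d,p)//B3LYP-D3(BJ)/def2-SVP raises the barrier, counted from the reactant at its lowest located minimum, by 3.8 kcal/mol.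

Where does the step lead? The step has a -1.4 kcal/mol reaction energy between the reactant and the product, each at its lowest located minimum, in electronic energy at ωB97M-V/def2-TZVP//B3LYP-D3(BJ)/def2-SVP in the gas phase. The blind forecast of -5.5 kcal/mol for the reaction energy in electronic energy between the reactant and the product, each at its lowest located minimum at ωB97M-V/def2-TZVP//B3LYP-D3(BJ)/def2-SVP in the gas phase came out 4.1 kcal/mol too low. The path shows a -6.4 kcal/mol reaction energy between the minima at the two ends of the path, in electronic energy at ωB97M-V/def2-TZVP//B3LYP-D3(BJ)/def2-SVP in the gas phase. The geometry's level gives a -7.4 kcal/mol reaction energy between the minima at the two ends of the path, in electronic energy at B3LYP-D3(BJ)/def2-SVP in the gas phase.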